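Look at the drawing with me: `Cc1cc(C)c(-n2[c:4](cn3c(CN4[C@H](CCC4)Cc4ccccc4)c(C(F)(F)F)nc23)[Cl:6])c(c1)C.C1[NH:3]CCC1>>C1CCN([C@H]1Cc1ccccc1)Cc1n2c(n([c:4]([NH+:3]3CCCC3)c2)-c2c(cc(C)cc2C)C)nc1C(F)(F)F.[Cl-:6]`. On C4 you find Cl6. Next to C4 stand a ring carbon that carries one hydrogen and a ring nitrogen that carries a phenyl ring with three methyl groups. The other partner is the pyrrolidine, whose N3 carries one hydrogen. What changes between the two sides? The C4-N3 bond forms and the C4-Cl6 bond breaks. On the product side you see a positive formal charge on N3, with a chloride ion beside the organic cation.

As drawn, the step is an attack of a neutral amine at a heteroaryl carbon that carries chlorine.

Now ask the plain questions. How high is the barrier of this step? Is that one number or several? And where does the count begin?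

For all that comes, gas-phase electronic energy is meant, measured from the isolated molecules, unless said otherwise. The energies and coordinates stem from OrbMol v2, which is a neural network potential.

So what does the saddle point cost you? This step has a barrier that comes to 30.9 kcal/mol above the isolated molecules, in electronic energy. One initial conformer stands behind the barrier.

Now change the kind of energy. The treatment of low modes after Grimme gives each vibration an entropy between that of a harmonic oscillator and that of a free rotor, closer to the rotor the softer the vibration, while zero-point energy and enthalpy stay harmonic. With that treatment in place, in free energy (low modes treated after Grimme, at 298 K and 1 atm), the barrier from the separated molecules is 15.2 kcal/mol higher than in electronic energy. You can then quote a barrier that comes to 46.1 kcal/mol above the separate molecules, in free energy.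

And the zero of the count? Two partners offer you two zeros: the separated molecules, and the minimum in which the two lie together. The electronic barrier is 7.7 kcal/mol higher from the complex of both partners than from the separated molecules. Quote the same saddle point that way and you have a barrier that comes to 38.6 kcal/mol above the partners' complex, in electronic energy. Switch the kind of energy as well and you have a barrier that comes to 40.2 kcal/mol above the two partners' complex, in free energy.

Where does the step lead? It has a 0.2 kcal/mol reaction energy from start to end of the path, the products staying together as an ion pair (a count that starts at the reactant complex), in electronic energy. The potential was built to copy ωB97M-V with def2-TZVPD. A correction fitted to DFT on like steps lowered the energy of the saddle point by three tenths of a kcal/mol.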